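`C[c:7]1[c:2](C)[nH][nH:8][c:3]1=[O:4]`

Let us start with the bonds: N8-C2 forms and N8-C3 breaks. So N8 leaves the carbonyl carbon C3 and attaches itself to C2, the ring carbon that carries a methyl group and the other nitrogen. We draw the reactant as `C[c:7]1[c:2](C)[nH][nH:8][c:3]1=[O:4]`, a ring of five atoms in which N8 sits between that other nitrogen and C3. We draw the product as `C[C:7]([C:2]1(C)N[NH:8]1)=[C:3]=[O:4]`. In it C2, N8 and the other nitrogen make a ring of three atoms, and C7 now holds a chain that ends in C3 and O4. In the drawings, C2-C7 drops to a single bond while C3-C7 rises to a double bond; the carbonyl oxygen O4 stays on C3 throughout. At the saddle point the reacting atoms form a ring of four atoms, and we can trace it on the board: N8, C2, C7, C3.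

Now the questions we want to ask. How high is the climb for moving N8 across that ring? What does it cost to end up at the product? And how much does each number move when we change the level while keeping the structures?

Before any energy goes on the board we fix our convention: barriers are counted from the minimum at the reactant end of the path; unless something else is named they are given in electronic energy, in the gas phase, at B3LYP-D3(BJ)/def2-SVP. For this step, keeping the structures of the saddle point and of the minima on both sides as B3LYP-D3(BJ)/def2-SVP gave them, the barrier in electronic energy above the minimum at the reactant end of the path in the gas phase is 95.4 kcal/mol at B3LYP-D3(BJ)/def2-SVP, 95.5 kcal/mol at B3LYP/def2-SVP and 93.5 kcal/mol at ωB97M-V/def2-TZVP.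

We go through the other two levels by name, beginning with the close relative of the geometry's own level. Here, set against B3LYP-D3(BJ)/def2-SVP, B3LYP/def2-SVP//B3LYP-D3(BJ)/def2-SVP moves the barrier, counted from the minimum at the reactant end of the path, by 0.1 kcal/mol, which counts as about the same, both in electronic energy in the gas phase. The end point of the path then sits at a reaction energy of 56.6 kcal/mol in electronic energy between the minima at the two ends of the path at B3LYP-D3(BJ)/def2-SVP in the gas phase. Its relative yields a reaction energy of 56.6 kcal/mol in electronic energy between the minima at the two ends of the path at B3LYP/def2-SVP//B3LYP-D3(BJ)/def2-SVP in the gas phase.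

That leaves the third level. For the barrier, set against B3LYP-D3(BJ)/def2-SVP, ωB97M-V/def2-TZVP//B3LYP-D3(BJ)/def2-SVP lowers the barrier, counted from the minimum at the reactant end of the path, by 1.9 kcal/mol, both in electronic energy in the gas phase. For the product end we write down a reaction energy of 51.1 kcal/mol in electronic energy between the minima at the two ends of the path at ωB97M-V/def2-TZVP//B3LYP-D3(BJ)/def2-SVP in the gas phase.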